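`CC(=O)[C:2]#[N+:3][O-:7].CC[C:4](C(F)(F)F)=[O:1]`

Five atoms make the ring at the transition state, going round from C2 to N3 to O7 to C4 to O1 and back to C2. The step as drawn, for my later self: `CC(=O)[C:2]#[N+:3][O-:7].CC[C:4](C(F)(F)F)=[O:1]>>CC[C@@:4]1(C(F)(F)F)[O:7][N:3]=[C:2](C(C)=O)[O:1]1`.

As drawn, from left to right, this step is a 1,3-dipolar cycloaddition of a nitrile oxide to a carbonyl group.

Reading the left side: in `CC(=O)[C:2]#[N+:3][O-:7]`, C2 carries the acetyl group and a triple bond to N3, and N3 carries O7, with the positive formal charge on N3 and the negative one on O7. In `CC[C:4](=[O:1])C(F)(F)F`, C4 carries an ethyl group and the trifluoromethyl group, and has a double bond to O1. So the nitrile oxide brings three atoms to the ring, C2, N3 and O7, and the carbonyl group brings two, C4 and O1.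

The right side is `CC[C@@:4]1(C(F)(F)F)[O:7][N:3]=[C:2](C(C)=O)[O:1]1`, and it carries no formal charges. Two bonds form: C2-O1 and O7-C4. O1-C4 drops to a single bond. C2 and N3 stay joined, by a double bond in the drawing of the product, and N3-O7 is drawn as a single bond on both sides. C4 ends up bonded to both O1 and O7, alongside the ethyl and trifluoromethyl groups. C2 ends up bonded to O1 and N3, and it keeps the acetyl group.

Conventions, so I can read this back. Bond orders are Wiberg bond orders in the IAO basis and charges are IAO charges. Unless something else is named, an energy here is an electronic energy at B3LYP-D3(BJ)/def2-SVP in the gas phase and a barrier is counted from the complex of the two partners.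

What I want from the path: the place of the transition state, its height, and how far the two forming bonds have come there. The pair of distances to watch is C2 to O1 and O7 to C4. At 1% of the stretch of the path in which the bonds change, the electronic energy at B3LYP-D3(BJ)/def2-SVP in the gas phase is 7.2 kcal/mol above the complex of the two partners, with C2-O1 at 2.44 Å (bond order 0.04), O7-C4 at 2.45 Å (0.08).

Where does the transition state lie? The transition state is reached at 45% of the stretch of the path in which the bonds change.

How high does it stand? The calculation gives a 15.6 kcal/mol barrier above the complex of the two partners, in electronic energy at B3LYP-D3(BJ)/def2-SVP in the gas phase. Next to that figure stands a 16.0 kcal/mol barrier above the complex of the two partners, in electronic energy at ωB97M-V/def2-TZVP//B3LYP-D3(BJ)/def2-SVP in the gas phase.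

How far have the two forming bonds come at that point? Early or late is judged here by the bond orders: on average the two forming bonds have come 31% of their way at the transition state (early under 40%, late over 60%), which makes it early; the place on the way, in per cent of the stretch, is a second measure. The path runs in one stage.

Then C2-O1 and O7-C4 once more. At 76% of the stretch of the path in which the bonds change, the electronic energy at B3LYP-D3(BJ)/def2-SVP in the gas phase is 1.5 kcal/mol above the complex of the two partners, with C2-O1 at 1.60 Å (bond order 0.78), O7-C4 at 1.81 Å (0.64). The point at 76% of that stretch is not the path's end: its energy stands 24.9 kcal/mol above the minimum at the product end of the path. The calculation gives a -23.4 kcal/mol reaction energy between the minima at the two ends of the path, in electronic energy at B3LYP-D3(BJ)/def2-SVP in the gas phase. B3LYP-D3(BJ)/def2-SVP puts this step's reaction energy too high: on the same geometries ωB97M-V/def2-TZVP gives -32.5 kcal/mol.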